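`Br[C:1](=[CH2:4])[CH:6]=[O:5].C1[CH:3]=[CH:2]1`

Start with the ring of six atoms in which the bonds change, C4, C1, C6, O5, C2 and C3, and read it from the reaction as drawn: `Br[C:1](=[CH2:4])[CH:6]=[O:5].C1[CH:3]=[CH:2]1>>Br[C:1]1=[CH:6][O:5][C@@H:2]2C[C@@H:3]2[CH2:4]1`. The step drawn here, read from left to right, is a hetero-Diels-Alder reaction of a heterodiene with an alkene.

What do you have on the left? There are two molecules. One, `[CH2:4]=[C:1](Br)[CH:6]=[O:5]`, is an unsaturated aldehyde: O5 is the carbonyl oxygen on C6, and C4 is the methylene end of a carbon-carbon double bond to C1. The other, `[CH:2]1=[CH:3]C1`, is cyclopropene, with its double bond between C3 and C2. And on the right? You find one molecule, `Br[C:1]1=[CH:6][O:5][C@@H:2]2C[C@@H:3]2[CH2:4]1`, in which a six-membered ring holding O5 shares an edge with a three-membered ring. Which bonds are new? C4-C3 forms, and O5-C2 forms. Which are gone? You lose three double bonds: C3-C2 drops to a single bond, C4-C1 drops to a single bond, and C6-O5 drops to a single bond. Meanwhile C1-C6 rises to a double bond. Bromine sits on C1, and a methylene group bridges C2 and C3.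

Both reaction energies are taken between the separate, relaxed molecules of the two sides, the reactant side's energy being taken off the product side's; the level is B3LYP-D3(BJ)/def2-SVP in the gas phase, for geometries and harmonic frequencies too; in this class two molecules become one. The electronic reaction energy of this step, -58.2 kcal/mol, becomes -51.8 kcal/mol with zero-point energy: the correction amounts to +6.4 kcal/mol. The correction is a change in zero-point energy, the energy that every vibration keeps even at absolute zero: where two molecules join, part of their translation and rotation turns into new vibrations, which add to the product side's zero-point energy. Leaving the class aside and counting all 22,029 computed steps in which two molecules become one, none larger than 28 non-hydrogen atoms, the correction has a median of +4.5 kcal/mol, and four in five lie between +3.4 kcal/mol and +5.6 kcal/mol; without a class to go by, the estimate is the electronic reaction energy plus 4.5 kcal/mol, give or take 1.1 kcal/mol. That margin comes from the classes counted, most of them cycloadditions, and holds less often outside them. The 174 steps counted for this class have their median correction at +5.3 kcal/mol, and four in five of the corrections lie between +4.9 kcal/mol and +6.0 kcal/mol; this step lies over that range. To estimate the reaction energy with zero-point energy of a further step of this class, add 5.3 kcal/mol to its electronic reaction energy and allow 0.7 kcal/mol, as far as that range reaches from the median; both margins are on the correction between the two kinds of energy, neither on the level's own error. The coarser rule, worked on this step, gives -53.7 kcal/mol where the calculation has -51.8 kcal/mol: 1.9 kcal/mol apart, outside the coarser rule's margin of 1.1 kcal/mol. With the class's median instead, -58.2 kcal/mol plus 5.3 kcal/mol makes -52.9 kcal/mol, 1.1 kcal/mol away from the computed -51.8 kcal/mol, outside the class's margin of 0.7 kcal/mol; of the two the class's rule lands nearer.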